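Student: When someone quotes "the barrier" for this cycloaddition, which number do they mean?

Tutor: Let us begin with the drawn structures. In `CC[C:9]#[N+:1][N-:8]C` the carbon C9 bears an ethyl group, the central nitrogen N1 carries the formal positive charge, and N8 bears a methyl group and the formal negative charge. In `C[C:2]#[CH:4]` the carbon C2 bears a methyl group and C4 a hydrogen. C9-C2 forms and N8-C4 forms in the same step, and the product `CCc1nn(C)cc1C` contains a five-membered ring.

A forecaster who saw only these structures reasoned that the dipole should be fairly reactive. It thought that an alkyne without an activating group would be a sluggish partner, so it expected a barrier somewhat above that of an activated alkyne. For the reaction energy the forecaster argued that two pi bonds would be traded for two sigma bonds, that the charge separation would be quenched, and that the new ring would bring added stabilisation. It therefore expected a strongly negative value.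

Now the convention: what follows is electronic energy at ωB97M-V/def2-TZVP on geometries from B3LYP-D3(BJ)/def2-SVP in the gas phase wherever nothing else is named, with each barrier counted from the separated molecules. For the saddle point the calculation finds a 9.4 kcal/mol barrier in electronic energy above the separated molecules at ωB97M-V/def2-TZVP//B3LYP-D3(BJ)/def2-SVP in the gas phase. On the climb, the blind forecast of 13.0 kcal/mol for the barrier in electronic energy above the separated molecules at ωB97M-V/def2-TZVP//B3LYP-D3(BJ)/def2-SVP in the gas phase lies 3.6 kcal/mol over the calculated value. The two sides are linked by a reaction energy in electronic energy between the separate, relaxed molecules of the two sides at ωB97M-V/def2-TZVP//B3LYP-D3(BJ)/def2-SVP in the gas phase that comes to -110.6 kcal/mol. The blind forecast of -72.0 kcal/mol for the reaction energy in electronic energy between the separate, relaxed molecules of the two sides at ωB97M-V/def2-TZVP//B3LYP-D3(BJ)/def2-SVP in the gas phase lies 38.6 kcal/mol over the calculated value.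

The same saddle point can be quoted in other kinds of energy. With vibrations at their lowest level included you get a 10.4 kcal/mol barrier in electronic energy with zero-point energy above the separated molecules at ωB97M-V/def2-TZVP//B3LYP-D3(BJ)/def2-SVP in the gas phase. The thermal step leads to a 9.8 kcal/mol barrier in enthalpy above the separated molecules at ωB97M-V/def2-TZVP//B3LYP-D3(BJ)/def2-SVP in the gas phase. Next comes a 21.4 kcal/mol barrier in free energy (harmonic, 1 atm) above the separated molecules at ωB97M-V/def2-TZVP//B3LYP-D3(BJ)/def2-SVP in the gas phase. Soft vibrations can be handled differently: after Grimme, each vibration's entropy lies between that of a harmonic oscillator and that of a free rotor, closer to the rotor the softer the vibration, while zero-point energy and enthalpy stay harmonic. That treatment yields a 21.7 kcal/mol barrier in free energy (low modes after Grimme, 1 atm) above the separated molecules at ωB97M-V/def2-TZVP//B3LYP-D3(BJ)/def2-SVP in the gas phase. Changing the standard state as well, one has a 19.8 kcal/mol barrier in free energy (low modes after Grimme, 1 M) above the separated molecules at ωB97M-V/def2-TZVP//B3LYP-D3(BJ)/def2-SVP in the gas phase.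

Then the level of theory: on the geometries optimised at B3LYP-D3(BJ)/def2-SVP, the saddle point's and those of the minima on both sides, the barrier in electronic energy above the separated molecules in the gas phase comes to 6.2 kcal/mol at B3LYP-D3(BJ)/def2-SVP, 8.5 kcal/mol at B3LYP-D3(BJ)/def2-TZVP, 9.2 kcal/mol at M06-2X/6-311+G(d,p), 9.8 kcal/mol at ωB97X-D/6-311+G(d,p) and 9.4 kcal/mol at ωB97M-V/def2-TZVP. Against the geometry's own level, going from B3LYP-D3(BJ)/def2-SVP to B3LYP-D3(BJ)/def2-TZVP//B3LYP-D3(BJ)/def2-SVP, in electronic energy in the gas phase, raises the barrier, counted from the separated molecules, by 2.3 kcal/mol. Likewise, going from B3LYP-D3(BJ)/def2-SVP to M06-2X/6-311+G(d,p)//B3LYP-D3(BJ)/def2-SVP, in electronic energy in the gas phase, raises the barrier, counted from the separated molecules, by 3.1 kcal/mol, and going from B3LYP-D3(BJ)/def2-SVP to ωB97X-D/6-311+G(d,p)//B3LYP-D3(BJ)/def2-SVP, in electronic energy in the gas phase, raises the barrier, counted from the separated molecules, by 3.6 kcal/mol.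

The surroundings come at the end. For acetonitrile, going from the gas phase to the SMD (solvation model based on density) continuum model of acetonitrile at B3LYP-D3(BJ)/def2-SVP, in electronic energy, raises the barrier, counted from the separated molecules, by 1.4 kcal/mol. For toluene, going from the gas phase to the SMD (solvation model based on density) continuum model of toluene at B3LYP-D3(BJ)/def2-SVP, in electronic energy, raises the barrier, counted from the separated molecules, by 1.1 kcal/mol.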